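The methoxycarbonyloxy member: `COC(=O)OC/[C:9]([CH2:8]OC(=O)OC)=[O+:6]/[O-:7]>>COC(=O)OC/[C:9](=[CH:8]\OC(=O)OC)[O:6][OH:7]`

The methyl member: `CC/[C:9]([CH2:8]C)=[O+:6]/[O-:7]>>CC/[C:9](=[CH:8]\C)[O:6][OH:7]`

The two reactions drawn here belong to one class: read from left to right, each is a 1,4-shift of a hydrogen from the syn alkyl group of a carbonyl oxide to its end oxygen.

Same in both: each reactant is a carbonyl oxide, with C9 double-bonded to O6, and O6, formally positive, single-bonded to the end oxygen O7, formally negative. C9 also carries two carbon arms. One of them starts at C8, a methylene carbon that holds H8. In both reactions the H8-C8 bond breaks and the H8-O7 bond forms, so H8 goes from carbon to the end oxygen. In the same step C8-C9 rises to a double bond and C9-O6 drops to a single bond.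

What differs is the group on C8. In the methoxycarbonyloxy member, C8 carries an oxygen that leads on to a carbonyl carbon with a methoxy group; in the methyl member, C8 carries a methyl group. Either way the group stands directly on a reacting atom: C8, the carbon whose bond to H8 breaks, next to C9. Note for later: the second arm on C9 is a methylene carrying the same group as C8, so it changes with the member too, and in the methyl member that arm is an ethyl group.

The products are alkenes with a hydroperoxy group on C9, O6 bound to carbon and the former H8 on O7, and the varied group on the other alkene carbon, C8.

At 1.0 kcal/mol or less a gap counts as too close to call; the geometries come from B3LYP-D3(BJ)/def2-SVP for both levels; either member's barrier starts from the reactant at its lowest located minimum; all barriers here are electronic energies in the gas phase.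

At B3LYP-D3(BJ)/def2-SVP, the methoxycarbonyloxy member has a barrier of 16.7 kcal/mol and the methyl member one of 15.8 kcal/mol: the two lie 0.9 kcal/mol apart, too close to call.

For the methoxycarbonyloxy member the barrier at B3LYP-D3(BJ)/def2-TZVP is 18.4 kcal/mol, for the methyl member it is 17.2 kcal/mol; between the two lies a gap of 1.2 kcal/mol, the methyl member being the lower.

Between B3LYP-D3(BJ)/def2-SVP and B3LYP-D3(BJ)/def2-TZVP the two barriers move by +1.7 kcal/mol (the methoxycarbonyloxy member) and +1.4 kcal/mol (the methyl member); the gap, the methyl member's barrier less the methoxycarbonyloxy member's, goes from -0.9 kcal/mol to -1.2 kcal/mol: a move of 0.3 kcal/mol.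

With 82 pairs of 38 reactions of this class counted, the median size of a barrier's move is 1.4 kcal/mol, that of a gap's move 0.4 kcal/mol; 0.9 kcal/mol or less holds for eight of ten gaps; among the 54 pairs with a called gap at B3LYP-D3(BJ)/def2-SVP the order is the same at B3LYP-D3(BJ)/def2-TZVP for 51, the other way round for none and too close to call for 3; this pair is one of those counted.

Turning to a further pair of the class, take the gap at B3LYP-D3(BJ)/def2-SVP as the estimate of the gap at B3LYP-D3(BJ)/def2-TZVP, usually to within 0.9 kcal/mol; against a gap's 0.4 kcal/mol, a barrier's own median move is 1.4 kcal/mol: twice as much or more; these numbers are on the change of level alone, not on how true either level is.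

This pair's own move of the gap, 0.3 kcal/mol, lies within the 0.9 kcal/mol of eight in ten; too close to call at B3LYP-D3(BJ)/def2-SVP, the pair's order is called at B3LYP-D3(BJ)/def2-TZVP: the methyl member has the lower barrier.

How often such an estimate holds was counted on some computed cases of the class; for further cases it may hold less often.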